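`C/C=C(/C)N[CH:9]=[O:6].[H][H]`

The carbonyl carbon C9 carries one hydrogen and a nitrogen, with O6 doubly bonded to it; that nitrogen carries one hydrogen of its own and an alkenyl group of four carbons, joined through an alkene carbon that also bears a methyl group, while the other alkene carbon bears a hydrogen and a second methyl group. The step as drawn is `C/C=C(/C)N[CH:9]=[O:6].[H][H]>>C/C=C(/C)N[CH2:9][OH:6]`. A class means here the same pattern of bonds that form, break or change their order, between the same elements; its members are steps of two public data sets, computed anew.

One partner is a formamide with that alkenyl group on its nitrogen. The other is dihydrogen, two atoms held by the single bond Ha-Hb. The reacting atoms are C9 and O6 of the carbonyl group and Ha and Hb of dihydrogen. The nitrogen stands next to C9, and the alkene carbon attached to that nitrogen lies two bonds from C9. The nitrogen, its hydrogen, the alkene and both methyl groups are drawn unchanged on the two sides of the arrow.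

In this step Ha-Hb breaks. C9-Hb forms, and O6-Ha forms, so the two hydrogens of the dihydrogen end on different atoms of the carbonyl group. C9-O6 drops to a single bond. At the saddle point these reacting atoms form a ring of four atoms. The product has a new hydroxyl group, O6 with Ha, on C9, and C9 now bears Hb, its original hydrogen, the nitrogen and O6.

The geometries come from B3LYP-D3(BJ)/def2-SVP; the barriers, electronic energies in the gas phase, count from the separated molecules. 65.9 kcal/mol at B3LYP/def2-SVP, 64.2 kcal/mol at B3LYP-D3(BJ)/def2-SVP: this step's barrier moves by -1.7 kcal/mol between the two. Over 44 steps of the class, computed alike, that change has a median of -2.2 kcal/mol; its middle eight tenths run from -2.7 kcal/mol to -1.7 kcal/mol: this step lies at the upper edge of that span. A next step of this class computed alike: its barrier at B3LYP/def2-SVP plus the class's median, give or take 0.5 kcal/mol, is what to expect at B3LYP-D3(BJ)/def2-SVP: it held in eight of ten or more of these steps. For this step the sum is 63.7 kcal/mol and the barrier at B3LYP-D3(BJ)/def2-SVP 64.2 kcal/mol: 0.5 kcal/mol apart, within the allowance; with nothing added the two barriers lie 1.7 kcal/mol apart; this step is one of the 44 steps counted.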